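`COc1ccc([N+:7]([CH-:1][C:2](C)=[CH2:4])=[CH2:6])cc1>>COc1ccc([N:7]2[CH:1]=[C:2](C)[CH2:4][CH2:6]2)cc1`

`C[C:2](=[CH2:4])[CH-:1][N+:7](c1ccc(C#N)cc1)=[CH2:6]>>C[C:2]1=[CH:1][N:7](c2ccc(C#N)cc2)[CH2:6][CH2:4]1`

One class holds both reactions shown: taken from left to right as drawn, either one is a 1,5-electrocyclisation of a C-vinyl azomethine ylide.

The single change between the two structures is the group on N7: a 4-methoxyphenyl group in the 4-methoxyphenyl member, a 4-cyanophenyl group in the 4-cyanophenyl member. The left-hand side of each reaction is an open chain. N7 bears a formal positive charge and a double bond to the methylene carbon C6. Its neighbour C1 bears a formal negative charge and one hydrogen. C1 is joined to C2, which carries a methyl group and a double bond to the methylene carbon C4. The right-hand side is a neutral compound built on a five-membered ring of one nitrogen and four carbons. For both members, the new bond C6-C4 closes that ring. N7-C6 drops to a single bond, and so does C2-C4, while C1-C2 rises to a double bond. No bond is gone outright; the two formal charges are. On both sides the changed group stands directly on N7, an atom with a changing bond. The part that differs, the methoxy or the cyano substituent, sits on the benzene ring para to N7, removed from the atoms whose bonds change.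

Neither the kind of energy nor the level changes: each number is an electronic reaction energy at B3LYP-D3(BJ)/def2-SVP; both reaction energies are defined alike: the difference between the reactant and the product, each at its lowest located minimum, with the left-hand side subtracted; reaction energies are ranked with their signs, the more negative being the lower, and not ranked at 1.0 kcal/mol or less apart; the same structures, those optimised in the gas phase, are used in both media.

In the gas phase the 4-methoxyphenyl member shows a reaction energy of -43.1 kcal/mol, the 4-cyanophenyl member one of -49.7 kcal/mol; the two differ by 6.6 kcal/mol, with the 4-cyanophenyl member the lower.

The 4-methoxyphenyl member's reaction energy in a conductor-like polarizable continuum model of toluene amounts to -42.8 kcal/mol, the 4-cyanophenyl member's to -50.1 kcal/mol; the difference comes to 7.3 kcal/mol, and the lower value belongs to the 4-cyanophenyl member.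

On paper, the 4-cyanophenyl member's reaction forwards and the 4-methoxyphenyl member's backwards add up to an exchange, whose energy is the 4-cyanophenyl member's reaction energy less the 4-methoxyphenyl member's.

The shifts from the gas phase to the conductor-like model of toluene are +0.3 kcal/mol (the 4-methoxyphenyl member) and -0.4 kcal/mol (the 4-cyanophenyl member): the difference goes from -6.6 kcal/mol to -7.3 kcal/mol, a change of 0.7 kcal/mol.

For 122 pairs from 78 reactions of the class, this change of medium shifts a reaction energy by 0.9 kcal/mol and the difference within a pair by 0.4 kcal/mol, median sizes; in eight pairs out of ten the difference changes by at most 0.7 kcal/mol; a lower member can be named in the gas phase in 107 pairs: in the conductor-like model of toluene the same member is lower in 100, the other in none, and the call is too close in 7; this pair is part of that count.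

On a further pair from this class, estimate the difference in the conductor-like model of toluene by the one in the gas phase; eight times out of ten the two lie within 0.7 kcal/mol; of the 107 ranked pairs the ranking survives in 100; the 0.4 kcal/mol of a difference compares with 0.9 kcal/mol for a reaction energy on its own: at least double; the accuracy of the continuum model is not what these counts test.

In this pair the difference changes by 0.7 kcal/mol, within the rule's 0.7 kcal/mol; in the gas phase as in the conductor-like model of toluene, the lower reaction energy belongs to the 4-cyanophenyl member.

How often such an estimate holds was counted on some computed cases of the class; for further cases it may hold less often.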